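`Cl[C:7]#[N+:8][O-:6].CO[C:5]1=[CH:1]CCCC1>>CO[C@:5]12CCCC[C@H:1]1[O:6][N:8]=[C:7]2Cl`

`Cl[C:7]#[N+:8][O-:6].CC(=O)[C:5]1=[CH:1]CCCC1>>CC(=O)[C@:5]12CCCC[C@H:1]1[O:6][N:8]=[C:7]2Cl`

As drawn, from left to right, either reaction is a 1,3-dipolar cycloaddition of a nitrile oxide to an alkene.

Both reactions share one nitrile oxide and one carbon ring. In the nitrile oxide, C7 bears a chlorine atom and is drawn with a triple bond to N8, which carries a formal positive charge; O6, bonded to N8, carries a formal negative charge. The alkene in each reaction is a six-membered carbon ring with one double bond, C5-C1. C1 bears a hydrogen atom, and the remaining four ring carbons are methylene groups. In both reactions two bonds form, C7-C5 and O6-C1, and no bond breaks. C5-C1 drops to a single bond, and C7-N8 is drawn as a double bond in the product. The one group that is changed stands on C5: in the methoxy member it is a methoxy group, attached through its oxygen, and in the acetyl member an acetyl group, attached through its carbonyl carbon. C5 is one end of the new bond C7-C5, which places the changed group directly on a reacting atom. Each product holds a new five-membered ring of C5, C7, N8, O6 and C1, fused to the six-membered carbon ring along C5-C1. In that ring C7 bears the chlorine atom, and C5 bears the methoxy or acetyl group at the ring fusion.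

Electronic energy and the level B3LYP-D3(BJ)/def2-SVP hold for every barrier here; which barrier is the lower is said only for gaps over 1.0 kcal/mol; both media are asked on one set of geometries, optimised in the gas phase; either member's barrier starts from the separated molecules.

In the gas phase, the methoxy member has a barrier of 6.5 kcal/mol and the acetyl member one of 2.6 kcal/mol: the acetyl member has the lower one, by 3.9 kcal/mol.

The methoxy member comes to a barrier of 8.0 kcal/mol in a conductor-like polarizable continuum model of acetonitrile, the acetyl member to one of 4.7 kcal/mol; the acetyl member's is the lower by 3.3 kcal/mol.

Going from the gas phase to the conductor-like model of acetonitrile, the barrier of the methoxy member moves by +1.5 kcal/mol, that of the acetyl member by +2.1 kcal/mol; the gap between the two, counted as the acetyl member's barrier less the methoxy member's, changes from -3.9 kcal/mol to -3.3 kcal/mol, by 0.6 kcal/mol.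

For the 781 pairs counted in this class, which 884 reactions make up, a gap moves by 0.3 kcal/mol in the median where a barrier moves by 1.6 kcal/mol (sizes alone), and by 0.7 kcal/mol or less in eight pairs of ten; of the 445 pairs whose gap is called in the gas phase, the order is kept in the conductor-like model of acetonitrile by 388, turned round by 1 and too close to call for 56; this pair is one of those counted.

When a further pair of the class is taken up, the gap in the conductor-like model of acetonitrile is usually found within 0.7 kcal/mol of the gap in the gas phase; against a gap's 0.3 kcal/mol, a barrier's own median move is 1.6 kcal/mol: twice as much or more; these numbers leave aside how near the continuum model comes to the truth.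

With 0.6 kcal/mol, the move of this pair's gap lies within the 0.7 kcal/mol that eight of ten keep; the pair's order holds: the acetyl member has the lower barrier in the gas phase and in the conductor-like model of acetonitrile.

How often such an estimate holds was counted on some computed cases of the class; for further cases it may hold less often.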